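Notes to self, one step, from the drawing. In `O=[C:2]=[C:1](Cl)Cl`, C1 carries two chlorines and is double-bonded to C2, and C2 carries the oxygen. In `CC(C)(Br)[C:4]#[CH:6]`, C4 carries a carbon with two methyl groups and a bromine on it, and C6 is the terminal carbon with its hydrogen. The full step as drawn is `O=[C:2]=[C:1](Cl)Cl.CC(C)(Br)[C:4]#[CH:6]>>CC(C)(Br)[C:4]1=[CH:6][C:2](=O)[C:1]1(Cl)Cl`. The step drawn here, read from left to right, is a [2+2] cycloaddition of a ketene with an alkyne to a cyclobutenone. For the names used below, partner A is `O=[C:2]=[C:1](Cl)Cl`, which bears C1 and C2, and partner B is `[CH:6]#[C:4]C(C)(C)Br`, which bears C4 and C6.

What has to change? Two bonds form, C1-C4 and C2-C6. C1-C2 drops to a single bond. The triple bond C6-C4 becomes a double bond. The product keeps the oxygen on C2 and both chlorines on C1, and the carbon with the bromine stays on C4. Its new ring has four members.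

Open questions for the saddle point: how long is each forming bond there, and does one of them run ahead of the other? The optimised structure has lengths of 2.91 Å for C1-C4 and 1.86 Å for C2-C6 at the transition state. For scale, the other end of the path has C1-C4 measuring 1.53 Å at the product end of the path and C2-C6 measuring 1.49 Å.

Now the electronic side of the same structure. The charges are IAO charges and the bond orders are of Wiberg's kind, in the IAO basis, at B3LYP-D3(BJ)/def2-SVP. How far has each new bond come? C2-C6 stands at 41% of its change in bond order at the transition state, and C1-C4 stands at 7% of its change in bond order. C2-C6 is further along than C1-C4 at the transition state. Where does the saddle point lie between the two ends? On average the two forming bonds stand at 24% of their change in bond order at the transition state, and this is an early transition state.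

How do the frontier orbitals of the two partners line up? Here, the gap from the HOMO of partner B to the LUMO of partner A at B3LYP-D3(BJ)/def2-SVP, 4.7 eV, is smaller than the gap from the HOMO of partner A to the LUMO of partner B at B3LYP-D3(BJ)/def2-SVP, 5.5 eV. And what do the charges do on the two carbons C2 and C4? The calculation has 0.42 e on C2 at the reactant end of the path and 0.32 e on C2 at the transition state. At the other atom it has -0.03 e on C4 at the reactant end of the path and 0.09 e on C4 at the transition state.

Last come the energies. For these, unless the sentence names something else, read every energy as electronic energy at PBE0-D3(BJ)/def2-SVP on geometries from B3LYP-D3(BJ)/def2-SVP in the gas phase and every barrier as measured from the complex of the two partners. How high is the climb? The computed answer is a barrier that comes to 12.0 kcal/mol above the complex of the two partners, in electronic energy at PBE0-D3(BJ)/def2-SVP//B3LYP-D3(BJ)/def2-SVP in the gas phase. And where does the step end? Its far side comes out at a reaction energy of -63.2 kcal/mol between the minima at the two ends of the path, in electronic energy at PBE0-D3(BJ)/def2-SVP//B3LYP-D3(BJ)/def2-SVP in the gas phase. PBE0-D3(BJ)/def2-SVP puts this step's reaction energy too low: on the same geometries ωB97M-V/def2-TZVP gives -53.2 kcal/mol. For steps of this kind ωB97M-V/def2-TZVP puts the barrier about 6 kcal/mol higher than PBE0-D3(BJ)/def2-SVP does, which would make it about 18 kcal/mol for this step, though ωB97M-V may overshoot there.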